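One bond has to break in `COc1ccc([C@@:9]2(C)[CH2:4][CH:1]=[N:3]2)cc1>>COc1ccc(/[C:9](C)=[N:3]/[CH:1]=[CH2:4])cc1`: C4-C9, the ring bond that joins the methylene carbon C4 to the quaternary carbon C9. The drawing marks no new connection between atoms: every other pair of atoms bonded in the product is already bonded in the reactant. The reactant is built on a four-membered ring of three carbon atoms and one nitrogen atom. A methyl group and a para-methoxyphenyl group stand on C9, C4 carries two hydrogens, C1 carries one, and N3 carries none. C1 and N3 share the ring's double bond, and N3 is also singly bonded to C9. With its four different substituents, C9 is a stereocentre in the reactant. The drawn product is an open chain: C4 is a terminal methylene carbon doubly bonded to C1, C1 is singly bonded to N3, and N3 is doubly bonded to C9, which still bears the methyl group and the aryl group. In the drawing, C1-N3 drops to a single bond, C4-C1 rises to a double bond and N3-C9 rises to a double bond. The step drawn here, read from left to right, is a four-electron ring opening of a 1-azetine.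

What the drawing leaves open is where on the path the energy peaks and how the bond C4-C9 stands there. Unless something else is named, an energy here is an electronic energy at B3LYP-D3(BJ)/def2-SVP in the gas phase, and a barrier is counted from the minimum at the reactant end of the path. Charges are IAO charges and bond orders are Wiberg bond orders in the IAO basis. Along the path the bonds change in one stage.

Where on the path does the transition state lie? The transition state comes at 47% of the stretch of the path in which the bonds change. How far has the bond change come at that point? Judged by how far the bond change has come at the transition state, 49% (under 40% early, over 60% late), the transition state is central; the per cent of the stretch says where it lies on the way, which is another measure. At what point of the stretch does C4-C9 reach the middle of its change? C4-C9 reaches half of its change at 48% of the stretch of the path in which the bonds change. How high is the climb from the reactant? The calculation gives a barrier in electronic energy above the minimum at the reactant end of the path at B3LYP-D3(BJ)/def2-SVP in the gas phase that comes to 29.2 kcal/mol. Beside it stands a barrier in electronic energy above the minimum at the reactant end of the path at ωB97M-V/def2-TZVP//B3LYP-D3(BJ)/def2-SVP in the gas phase that comes to 34.0 kcal/mol.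

The bond to read at the top of the barrier is C4-C9: 47% into the stretch of the path in which the bonds change, the electronic energy at B3LYP-D3(BJ)/def2-SVP in the gas phase stands at 29.2 kcal/mol above the minimum at the reactant end of the path; C4-C9 is 2.15 Å long (bond order 0.51). Then C4-C9 is the bond to read once more: 97% into that stretch the energy stands at 11.4 kcal/mol; C4-C9 is 2.56 Å long (bond order 0.10). At 97% of that stretch the path is not yet at its end: the energy there lies 23.8 kcal/mol above the minimum at the product end of the path. The step has a -12.4 kcal/mol reaction energy in electronic energy between the minima at the two ends of the path at B3LYP-D3(BJ)/def2-SVP in the gas phase.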